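The labels in `COC(=O)[C:9](S(C)(=O)=O)=[N+:2]=[N-:6].c1cc([C:4]#[CH:8])ccn1>>COC(=O)[C@@:9]1(S(C)(=O)=O)[N:2]=[N:6][C:4](c2ccncc2)=[CH:8]1` name what has to be made and broken: C9-C8 and N6-C4 form, no bond breaks outright, C9-N2 drops to a single bond, and C8-C4 drops to a double bond. The step drawn here, read from left to right, is a 1,3-dipolar cycloaddition of a diazo compound to an alkyne.

The diazo compound is built around C9, which carries a methyl ester group and a methylsulfonyl group and has no hydrogen. C9 is doubly bonded to N2, and N2 is doubly bonded to the terminal nitrogen, N6. As drawn, N2 bears the formal positive charge and N6 the formal negative charge. The alkyne partner is a pyridine ring with an ethynyl group on the carbon opposite the ring nitrogen. In that group, C4 is the alkyne carbon attached to the pyridine ring, and C8 is the terminal alkyne carbon, which bears the hydrogen. The pyridine nitrogen carries no label and has no part in the bonds that change.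

The pairing of ends is fixed by the drawn product: C9 is joined to the terminal carbon C8, and the terminal nitrogen N6 is joined to the ring-bearing carbon C4. N2 gains no new partner, and N2-N6 is drawn as a double bond on both sides of the arrow. What is new in the product is a five-membered ring, running C9, N2, N6, C4, C8. C9 now has four different substituents, namely the ester group, the sulfonyl group, N2 and C8, and it is drawn with one defined configuration. The formal charges of the diazo unit are gone.

The geometries come from B3LYP-D3(BJ)/def2-SVP; the barriers, electronic energies in the gas phase, count from the separated molecules. 23.8 kcal/mol at M06-2X/def2-TZVP, 21.5 kcal/mol at ωB97M-V/def2-TZVP: this step's barrier moves by -2.3 kcal/mol between the two. Its class, 226 steps computed alike, has a median of -1.9 kcal/mol for that change, with eight of ten from -2.4 kcal/mol to -1.4 kcal/mol: this step lies inside that span. For a next step of this class computed alike: add the class's median to the barrier at M06-2X/def2-TZVP and allow for 0.5 kcal/mol: so near the sum came to the barrier at ωB97M-V/def2-TZVP in eight of ten or more of these steps. This step's own sum, 21.9 kcal/mol, misses its barrier at ωB97M-V/def2-TZVP by 0.4 kcal/mol: within the allowance.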